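Start with the groups, straight off the drawing: each molecule has one carbon bearing a methyl group and an ethyl group, double-bonded to a second carbon that bears a doubly bonded oxygen and nothing else. The step as drawn: `CC[C:6](C)=[C:8]=O.CC[C:4](C)=[C:2]=O>>CC[C@@:6]1(C)[C:8](=O)[C@@:4](C)(CC)[C:2]1=O`. The step drawn here, read from left to right, is a [2+2] cycloaddition of two ketenes to a cyclobutane-1,3-dione.

Both reactants are the same compound, and the labels keep the two copies apart. In one copy, C6 is the carbon with the methyl and ethyl groups and C8 is its carbonyl carbon. In the other copy, C4 has the methyl and ethyl groups and C2 is the carbonyl carbon. Neither molecule has a ring or a formal charge, and none of the four labelled carbons bears a hydrogen. Each labelled pair is joined by a carbon-carbon double bond, and C8 and C2 each have a second double bond, to oxygen.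

Now the changes. Two bonds form between the molecules: C6-C2 and C8-C4. Each joins the methyl-and-ethyl carbon of one copy to the carbonyl carbon of the other copy. Within the copies, C6-C8 drops to a single bond and C4-C2 drops to a single bond. The carbon-oxygen double bonds stand on both sides of the arrow, and nothing leaves: both molecules end up in the one product.

What is new in the product is a four-membered carbon ring, with its two ketone carbons alternating with the two carbons that carry the alkyl groups. C6 and C4 now each bear a methyl group, an ethyl group and two ring carbons, and the drawing gives each a defined configuration. C8 and C2 each bear a ketone oxygen.

Counted from the separated molecules; in this class two molecules meet at the saddle point; all at B3LYP-D3(BJ)/def2-SVP, geometries and harmonic frequencies too, as ideal gases at 298.15 K and 1 atm each. The Gibbs free energy of activation is the electronic barrier plus the changes in zero-point energy and thermal enthalpy, plus the entropy term, which is minus the temperature times the change in entropy. In electronic energy 14.5 kcal/mol, in free energy 30.0 kcal/mol: this reaction's correction comes to +15.5 kcal/mol. By itself the entropy term is +15.1 kcal/mol: two molecules that moved freely are one unit at the saddle point, and that motion is now vibration. Four in five of 99 counted reactions of the class show a correction from +12.9 kcal/mol to +14.7 kcal/mol, median +13.8 kcal/mol; here it lies over that range. For a further reaction of the class: its electronic barrier plus 13.8 kcal/mol, margin 0.9 kcal/mol: enough in at least four of five counted reactions. Here: 14.5 kcal/mol plus 13.8 kcal/mol makes 28.3 kcal/mol, against 30.0 kcal/mol computed: 1.7 kcal/mol apart, outside the margin.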